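Two bonds have to be made in `C[c:6]1o[c:3](C)[cH:8][cH:7]1.C[C:1](C1CC1)=[S:2]>>C[C@@:6]12O[C@@:3](C)([CH:8]=[CH:7]1)[S:2][C@@:1]2(C)C1CC1`: C6-C1 joins carbon to carbon, and C3-S2 joins carbon to sulfur. The step drawn here, read from left to right, is a hetero-Diels-Alder reaction of a diene with a thiocarbonyl compound. The diene `C[c:6]1[cH:7][cH:8][c:3](C)o1` is a furan, a five-membered ring with one oxygen, and the two carbons next to that oxygen, C6 and C3, each carry a methyl group. The other two ring carbons, C7 and C8, each carry a hydrogen. The thiocarbonyl compound `C[C:1](=[S:2])C1CC1` has C1 double-bonded to S2, and C1 also carries a methyl group and a cyclopropyl group. C1-S2 drops to a single bond. C6-C7 and C8-C3 each drop to a single bond, and C7-C8 rises to a double bond. The product has a new six-membered ring of C6, C7, C8, C3, S2 and C1, and the furan oxygen now bridges C6 and C3. C6 bears its methyl group, the oxygen, C7 and C1. C3 bears its methyl group, the oxygen, C8 and S2. C1 is now a saturated carbon with its methyl and cyclopropyl groups, C6 and S2, and S2 links C1 to C3. On geometries from B3LYP-D3(BJ)/def2-SVP throughout: electronic energies in the gas phase, with barriers from the separated molecules. This step's barrier is 11.0 kcal/mol at B3LYP-D3(BJ)/def2-SVP and 15.5 kcal/mol at B3LYP-D3(BJ)/def2-TZVP: it moves by +4.5 kcal/mol. Over 148 steps of the class, computed alike, that change has a median of +3.6 kcal/mol; its middle eight tenths run from +2.6 kcal/mol to +4.5 kcal/mol: this step lies at the upper edge of that span. For a next step of this class computed alike, add the class's median to its barrier at B3LYP-D3(BJ)/def2-SVP and allow 1.0 kcal/mol either way for the barrier at B3LYP-D3(BJ)/def2-TZVP: the sum lay that near in eight of ten or more of the steps counted. Left as they are, this step's two barriers are 4.5 kcal/mol apart; the median puts the sum at 14.6 kcal/mol, a distance of 0.9 kcal/mol: within the allowance. This step is one of the 148 steps counted.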